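In `FC(F)(F)O[c:8]1nc[cH:2][n:7][n:9]1.Brc1ccc(C[C:6]#[CH:3])cc1>>FC(F)(F)O[c:8]1nc[cH:2][cH:3][c:6]1Cc1ccc(Br)cc1.[N:7]#[N:9]`, C8-C6 and C2-C3 have to form, while C8-N9 and N7-C2 have to break. The six-membered ring of `FC(F)(F)O[c:8]1nc[cH:2][n:7][n:9]1` holds three nitrogen atoms, and two of them, N7 and N9, are adjacent. C8, which bears the trifluoromethoxy group, is bonded to N9, and C2, which carries a hydrogen, is bonded to N7. The alkyne `[CH:3]#[C:6]Cc1ccc(Br)cc1` offers C6, which bears the methylene group linked to the bromophenyl ring, and the terminal carbon C3. The new bonds place C6 beside C8 and C3 beside C2. With N7 and N9 gone as `N#N`, the ring of `FC(F)(F)Oc1ncccc1Cc1ccc(Br)cc1` is again six-membered, now with a single nitrogen atom, and the bromobenzyl group stands next to the trifluoromethoxy group.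

What does it cost to reach the saddle point of this step? How far does that figure move when the kind of energy changes, and how far when the same geometries are taken to other levels? And what lies at the end of the path?

The step drawn here, read from left to right, is a Diels-Alder reaction of a triazine or pyridazine with an alkyne in which dinitrogen leaves in the same kinetic step. From the saddle point the path followed at this level leads down to the aromatic ring and dinitrogen and passes the bicyclic adduct's geometry without stopping at a minimum.

Any figure for the climb needs a convention: unless something else is named, an energy here is an electronic energy at ωB97M-V/def2-TZVP on geometries from B3LYP-D3(BJ)/def2-SVP in the gas phase and a barrier is counted from the separated molecules. On that footing, the calculation finds a barrier that comes to 22.6 kcal/mol in electronic energy above the separated molecules at ωB97M-V/def2-TZVP//B3LYP-D3(BJ)/def2-SVP in the gas phase.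

The same saddle point can be described by other kinds of energy. Adding zero-point energy gives a barrier that comes to 23.3 kcal/mol in electronic energy with zero-point energy above the separated molecules at ωB97M-V/def2-TZVP//B3LYP-D3(BJ)/def2-SVP in the gas phase. Enthalpy gives a barrier that comes to 22.7 kcal/mol in enthalpy above the separated molecules at ωB97M-V/def2-TZVP//B3LYP-D3(BJ)/def2-SVP in the gas phase.

The next quantity, the one that governs the rate of a step, is the difference between the saddle point and the starting molecules in their chosen standard state, with thermal contributions included. The harmonic treatment gives a barrier that comes to 38.2 kcal/mol in free energy (harmonic, 1 atm) above the separated molecules at ωB97M-V/def2-TZVP//B3LYP-D3(BJ)/def2-SVP in the gas phase. Changing the standard state gives a barrier that comes to 36.3 kcal/mol in free energy (harmonic, 1 M) above the separated molecules at ωB97M-V/def2-TZVP//B3LYP-D3(BJ)/def2-SVP in the gas phase. Changing the treatment of the low modes instead gives a barrier that comes to 38.8 kcal/mol in free energy (low modes after Grimme, 1 atm) above the separated molecules at ωB97M-V/def2-TZVP//B3LYP-D3(BJ)/def2-SVP in the gas phase. With both changes in place, the step has a barrier that comes to 36.9 kcal/mol in free energy (low modes after Grimme, 1 M) above the separated molecules at ωB97M-V/def2-TZVP//B3LYP-D3(BJ)/def2-SVP in the gas phase.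

The geometries now stay as they are and the method of the energy evaluation changes: the barrier in electronic energy above the separated molecules in the gas phase, always with the saddle point and the minima on both sides as optimised at B3LYP-D3(BJ)/def2-SVP, comes to 17.7 kcal/mol at B3LYP-D3(BJ)/def2-SVP, 16.6 kcal/mol at B3LYP-D3(BJ)/6-31G(d), 15.1 kcal/mol at PBE0-D3(BJ)/def2-SVP and 22.6 kcal/mol at ωB97M-V/def2-TZVP. The geometries' own level serves as the reference for two further comparisons. In one, set against B3LYP-D3(BJ)/def2-SVP, B3LYP-D3(BJ)/6-31G(d)//B3LYP-D3(BJ)/def2-SVP lowers the barrier, counted from the separated molecules, by 1.1 kcal/mol; both barriers are in electronic energy in the gas phase. In the other, set against B3LYP-D3(BJ)/def2-SVP, PBE0-D3(BJ)/def2-SVP//B3LYP-D3(BJ)/def2-SVP lowers the barrier, counted from the separated molecules, by 2.6 kcal/mol; both barriers are in electronic energy in the gas phase.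

The path ends with a reaction energy that comes to -98.9 kcal/mol in electronic energy between the minima at the two ends of the path at ωB97M-V/def2-TZVP//B3LYP-D3(BJ)/def2-SVP in the gas phase. It also has a reaction energy that comes to -96.4 kcal/mol in electronic energy between the minima at the two ends of the path at B3LYP-D3(BJ)/def2-SVP in the gas phase.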